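The ketone `[O:7]=[C:3]1[CH2:9][CH:6]=[C:8](c2ncco2)[CH2:5]1` is a five-membered carbon ring with one ring double bond and an oxazole ring as its only substituent. The carbonyl carbon C3 bears O7 and has two methylene neighbours, C5 and C9. These neighbours differ in what lies beyond them. C5 is bonded to C8, the ring carbon that carries the oxazole ring, while C9 is bonded to C6, which carries one hydrogen. C8 and C6 are the two ends of the ring double bond.

Across the step, C3 leaves with O7 as carbon monoxide, `[C-:3]#[O+:7]`, and the other four ring carbons stay behind as the diene `[CH2:9]=[CH:6][C:8](=[CH2:5])c1ncco1`. C9-C3 and C5-C3 break. C9-C6 rises to a double bond, and so does C8-C5. C6-C8 drops to a single bond, and C3-O7 rises to a triple bond. In the diene, the oxazole ring stays on C8, and C5 and C9 are the two methylene ends.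

The forecaster reasoned that the ring double bond and the two breaking bonds would supply the electrons for one concerted transition state, so the path should run in one stage with no intermediate. The two ends of the ring should still behave differently. The forecaster argued that the oxazole ring could conjugate with the pi bond developing between C8 and C5. It reasoned, mistakenly, that stretching C5-C3 would release electron density that could spread onto C8 and the oxazole ring, while stretching C9-C3 would put the developing pi character on C6, which would have no such acceptor; in fact allylic conjugation carries density from C5 to C6, and from C9 to C8 and the oxazole ring. On that mistaken premise, C5-C3 should change earlier along the path than C9-C3. The forecaster reasoned that the barrier would come from the bond stretching needed at the saddle point. It reasoned that the product side would lie somewhat above the reactant, and that both bonds would be partly broken at the saddle point. The transition state should then stand central between reactant and product.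

The path can now be followed from the ketone end, with the two bonds at C3 as the place to look. By bond order is meant the Wiberg bond order in the IAO basis. Barriers are counted from the minimum at the reactant end of the path; unless something else is named they are given in electronic energy, in the gas phase, at B3LYP-D3(BJ)/def2-SVP.

Attention goes first to the lengths of those two bonds on the way up. 50% into the stretch of the path in which the bonds change, the electronic energy at B3LYP-D3(BJ)/def2-SVP in the gas phase stands at 52.9 kcal/mol above the minimum at the reactant end of the path; C9-C3 is 2.26 Å long (bond order 0.36), C5-C3 is 1.95 Å long (0.54).

Where does the transition state lie? The transition state comes at 54% of the stretch of the path in which the bonds change. The blind forecast that the transition state would be central holds: judged by how far the bond changes have come, the transition state is central.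

How high is the saddle point? The calculation gives a barrier in electronic energy above the minimum at the reactant end of the path at B3LYP-D3(BJ)/def2-SVP in the gas phase that comes to 53.2 kcal/mol. Right beside it stands a barrier in electronic energy above the minimum at the reactant end of the path at ωB97M-V/def2-TZVP//B3LYP-D3(BJ)/def2-SVP in the gas phase that comes to 55.4 kcal/mol. The blind forecast of 47.0 kcal/mol for the barrier in electronic energy above the minimum at the reactant end of the path at B3LYP-D3(BJ)/def2-SVP in the gas phase was 6.2 kcal/mol too low.

Now the shape of the path. The blind forecast that the path would run in one stage holds: the path has a single stage.

Do the two bonds at C3 change together or one after the other? C9-C3 is half changed at 42% of the stretch of the path in which the bonds change, and C5-C3 is half changed at 53% of that stretch. C9-C3 is further along than C5-C3 at the transition state. The blind forecast that C5-C3 would change before C9-C3 along the path is one that the numbers lean against: they put C9-C3 ahead, though not by enough on every measure for a firm call.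

What remains of the two bonds on the far side of the saddle point, on the way to carbon monoxide and the diene? 75% into the stretch of the path in which the bonds change, the electronic energy at B3LYP-D3(BJ)/def2-SVP in the gas phase stands at 46.5 kcal/mol above the minimum at the reactant end of the path; C9-C3 is 2.52 Å long (bond order 0.12), C5-C3 is 2.30 Å long (0.19).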